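`[H]/N=[C:7](/O)[C:3]([OH:9])=[C:4](C)C`

A chain of three carbons, C7, C3 and C4, reacts in `[H]/N=[C:7](/O)[C:3]([OH:9])=[C:4](C)C>>[H]/N=[C:7](/O)[C:4](C)(C)/[C-:3]=[O+:9]/[H]`: the middle carbon C3 carries a hydroxyl group with O9, the end carbon C4 carries two methyl groups, and the end carbon C7 carries a hydroxyl group and a doubly bonded nitrogen with its hydrogen. A carbon-carbon bond forms, a carbon-carbon bond breaks, a carbon-oxygen single bond becomes a double bond and a carbon-carbon double bond becomes a single bond: this pattern the step shares with the other members of its class, steps that start from one molecule, all from a public data set, all recomputed at one level. The sorting looks at the changing bonds and at which of them share an atom, at nothing beyond in the molecule; the members hold up to 10 non-hydrogen atoms. The reactant is an open-chain enol, its double bond lying between C3 and C4, and C7 is attached to the enol at C3. C3-C7 breaks and C7-C4 forms in the same step, and the hydroxy-imine unit around C7 changes its anchor from C3 to C4. The reacting atoms C3, C4 and C7 form a three-membered ring at the saddle point, with O9 outside that ring. C3-O9 rises to a double bond and C3-C4 drops to a single bond. New in the product is a carbon C4 with four single bonds, to C3, C7 and the two methyl carbons. C3 now bears two neighbours, C4 and O9, and a formal negative charge; O9 bears its hydrogen and a formal positive charge. In this class one molecule passes through the saddle point; level, geometries and harmonic frequencies: B3LYP-D3(BJ)/def2-SVP, gas phase; both barriers count from the minimum at the reactant end of the path. The energy that vibrations keep at absolute zero, the zero-point energy, differs between starting point and saddle point: that difference is added to the electronic barrier. In electronic energy the barrier is 65.8 kcal/mol, with zero-point energy 64.3 kcal/mol: this step's correction comes to -1.5 kcal/mol. 65 steps of the class are counted: their median correction is -1.9 kcal/mol, and four of five run from -2.5 kcal/mol to -1.4 kcal/mol; this step's correction lies inside that range. With 1.9 kcal/mol taken off, the electronic barrier met the barrier with zero-point energy within 0.6 kcal/mol in at least four of five counted steps; the same serves for a further step of the class. Checked on this step itself: 63.9 kcal/mol from the rule, 64.3 kcal/mol from the calculation, a distance of 0.4 kcal/mol, inside the margin.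

How often such an estimate holds was counted on some computed cases of the class; for further cases it may hold less often.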